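Drawn as it stands, `CN(C)C(=O)[C:7]#[N+:8][N-:4]C.CN(C)[C:6]#[N:9]>>CN(C)C(=O)[c:7]1[n:8][n:4](C)[c:6](N(C)C)[n:9]1` calls for two new bonds, C7-N9 and N4-C6, and no bond breaks. The step drawn here, read from left to right, is a 1,3-dipolar cycloaddition of a nitrile imine to a cyano group. In this pair, partner A is `C[N-:4][N+:8]#[C:7]C(=O)N(C)C`, which bears N4, C7 and N8, and partner B is `CN(C)[C:6]#[N:9]`, which bears C6 and N9. N8 sits between C7 and N4 in a chain, with a formal plus charge on N8 and a formal minus charge on N4. N4 carries a methyl group, C7 carries the dimethylamide group and C6 carries a dimethylamino group. N9 is the open end of the cyano group. The two new bonds close a ring of five atoms, C7, N8, N4, C6 and N9, and all three groups stay on it. C7-N8 and N9-C6 are drawn as triple bonds in the partners and as ring bonds in the product.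

A few things are open. Does this happen in one go or in pieces? Which of the two new bonds has come further at the saddle point? Which partner hands over electrons, and what does it cost to bend each one into shape? How high is the barrier, and where does the step end?

Along the path the bonds change in one stage. The saddle point shows 2.27 Å for C7-N9 and 2.14 Å for N4-C6 at the transition state. The finished ring has a C7-N9 distance of 1.37 Å at the product end of the path and an N4-C6 distance of 1.37 Å.

How far has each bond come? Here the charges are IAO charges and the bond orders are of Wiberg's kind, in the IAO basis, at B3LYP-D3(BJ)/def2-SVP. The new bonds stand at a bond order of 0.23 for C7-N9 at the transition state and a bond order of 0.27 for N4-C6. The two drawn triple bonds stand at a bond order of 2.11 for C7-N8 and a bond order of 2.44 for N9-C6. At the transition state, N4-C6 and C7-N9 are about equally far along. The structure has a synchronicity of 0.90 at the transition state. The two forming bonds have made 20% of their change in bond order on average at the transition state, and this is an early transition state.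

Which way do the electrons go? Partner A has given up 0.10 e of charge at the transition state, and partner B has taken up 0.10 e of charge at the transition state.

Now for what all this costs. Unless something else is named, barriers are counted from the complex of the two partners and given in free energy (low modes after Grimme, 1 M), in the gas phase, at ωB97M-V/def2-TZVP//B3LYP-D3(BJ)/def2-SVP. Bending the partners comes first: the electronic distortion energy of partner A at B3LYP-D3(BJ)/def2-SVP in the gas phase, 14.3 kcal/mol, is larger than that of partner B, 9.7 kcal/mol. The 14.3 kcal/mol of electronic energy to distort partner A, the 9.7 kcal/mol of electronic energy to distort partner B and the electronic interaction energy of -17.8 kcal/mol between them add up to the barrier of 6.2 kcal/mol in electronic energy above the separated molecules at B3LYP-D3(BJ)/def2-SVP in the gas phase.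

How high is the climb from the complex? The calculation gives an 18.9 kcal/mol barrier above the complex of the two partners, in free energy (low modes after Grimme, 1 M) at ωB97M-V/def2-TZVP//B3LYP-D3(BJ)/def2-SVP in the gas phase. The step closes with a reaction energy of -71.0 kcal/mol between the minima at the two ends of the path, in free energy (low modes after Grimme, 1 M) at ωB97M-V/def2-TZVP//B3LYP-D3(BJ)/def2-SVP in the gas phase.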